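Put this step on the board and read it with nothing but the structures in hand: `C[C@H:4]1C[CH2:3][C:7]1=O>>C[C:4]1([CH:7]=O)C[CH2:3]1`. The forecaster thought of a ring contraction straight away. Read the drawing for yourself. On the left you have a four-membered ring made of C4, a methylene carbon, C3 and the carbonyl carbon C7, with a methyl group and H4 on C4. On the right you have a three-membered ring made of C4, that same methylene carbon and C3, and C4 now bears the methyl group and a formyl group whose carbon is C7. Which bonds change? Two bonds break, C4-H4 and C3-C7, and two form, C7-H4 and C4-C3. The ketone on the left has become an aldehyde on the right.

What would you make of that? The forecaster reasoned that all four changes would happen at once. It pictured C3 and H4 crossing over each other between two neighbouring centres as a dyotropic-type double shift. It argued that such a shift would have no good low-energy path. The forecaster thought that C4 and C7 would both have to become partly pentacoordinate (a mistake for the carbonyl carbon C7, which would be at most tetracoordinate), and that the carbonyl pi system could only partly help with the electron reorganization. It judged that the methyl group on C4 could do little for the barrier. How high, then? The forecaster expected a barrier typical of a concerted double migration with no nucleophilic or radical assistance. It assumed that exchanging a four-membered ring for a three-membered one would leave no strong pull in either direction.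

And the geometry? The forecaster expected the carbon shift to be roughly symmetric at the transition state, with H4 bridging C4 and C7. It expected C3-C7 to be stretched and C4-C3 to be slightly longer than that. It concluded that the transition state should sit centrally along the path, since both carbon distances would lie between bonded and nonbonded values and the two ends would be nearly balanced in energy.

Now to the calculation. How high is the climb? The level is ωB97M-V/def2-TZVP//B3LYP-D3(BJ)/def2-SVP in the gas phase and the energies are given in electronic energy, unless something else is named; a barrier is counted from the minimum at the reactant end of the path. Keeping the structures of the saddle point and of the minima on both sides as B3LYP-D3(BJ)/def2-SVP gave them, the barrier in electronic energy above the minimum at the reactant end of the path in the gas phase is 74.1 kcal/mol at B3LYP-D3(BJ)/def2-SVP, 75.9 kcal/mol at M06-2X/def2-TZVP and 76.1 kcal/mol at ωB97M-V/def2-TZVP. The blind forecast of 72.0 kcal/mol for the barrier in electronic energy above the minimum at the reactant end of the path at ωB97M-V/def2-TZVP//B3LYP-D3(BJ)/def2-SVP in the gas phase was 4.1 kcal/mol too low.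

And the product? Here you have a reaction energy in electronic energy between the minima at the two ends of the path at ωB97M-V/def2-TZVP//B3LYP-D3(BJ)/def2-SVP in the gas phase that comes to 5.1 kcal/mol. At this level the step is more uphill than the near balance that the forecaster expected.

What does the saddle point look like? It has a single imaginary frequency of 460i cm-1. C4-H4 makes up 74% of the stretching of the four forming and breaking bonds in the imaginary mode, and C3-C7 makes up 22% of the stretching of the four forming and breaking bonds in the imaginary mode.

Follow the ring bond that has to go. It has C3-C7 measuring 1.53 Å at the reactant end of the path, and then C3-C7 measuring 1.75 Å at the transition state. The forecast of 2.02 Å for C3-C7 was 0.27 Å too long.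

Now take the ring bond that has to form. This bond runs to C4-C3 measuring 1.52 Å at the product end of the path, with C4-C3 measuring 2.13 Å at the transition state. For this new bond, the forecast of 2.10 Å for C4-C3 was 0.03 Å too short, which counts as a hit.

And H4, the atom in transit? Its old bond has C4-H4 measuring 1.11 Å at the reactant end of the path, and then C4-H4 measuring 1.89 Å at the transition state. Its new bond has C7-H4 measuring 1.17 Å, with C7-H4 measuring 1.13 Å at the product end of the path. At the transition state, then, H4 lies further towards C7 than the expected bridging position, and the carbon shift is less symmetric than forecast.

By bond order is meant the Wiberg bond order in the IAO basis, by charge the IAO charge, at B3LYP-D3(BJ)/def2-SVP. How far has each bond come? The bond order of C7-H4 at the transition state, 0.69, is larger than that of C4-C3, 0.21, and the bond order of C3-C7 at the transition state, 0.66, is larger than that of C4-H4, 0.15. For the two bonds to hydrogen, C4-H4 has made 84% of its change in bond order at the transition state, and C7-H4 has made 77% of its change in bond order. For the two carbon bonds, C3-C7 has made 32% of its change in bond order, and C4-C3 has made 22% of its change in bond order.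

What do the atoms at the reacting centres carry? C4 holds -0.15 e on C4 at the reactant end of the path, and then 0.10 e on C4 at the transition state. C7 holds 0.39 e on C7 at the reactant end of the path, and then 0.17 e on C7 at the transition state.

As for the sequence, along the path C3-C7 lags behind C4-H4, and along the path C4-H4 and C7-H4 change together. The path runs in one stage. The four forming and breaking bonds have made 54% of their change in bond order on average at the transition state, with a synchronicity of 0.67 at the transition state. On the position of the saddle point, the blind forecast that the transition state would be central holds: this is a central transition state.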